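Exam question: what is the barrier of the step below, and which numbers can carry that name?

In `CCC[C:6]([CH:4]=[CH2:9])=[CH2:1].C/[CH:2]=[CH:5]\[N+](=O)[O-]>>CCC[C:6]1=[CH:4][CH2:9][C@@H:5]([N+](=O)[O-])[C@@H:2](C)[CH2:1]1`, a propyl chain stands on C6, beside the methylene end C1, and C4, beside the methylene end C9, carries hydrogen alone; in the second reactant a nitro group stands on C5 and a methyl group on C2. C9-C5 forms and C1-C2 forms. C4-C6 rises to a double bond, C9-C4 drops to a single bond, C6-C1 drops to a single bond, and C5-C2 drops to a single bond. The product holds a ring of six carbon atoms. The transition state is exo, with the nitro group as the reference group.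

The step drawn here, read from left to right, is a Diels-Alder reaction.

How high does the saddle point lie? In which kind of energy is that height told, and from which zero is it counted?

Here the level is ωB97M-V/def2-TZVP//B3LYP-D3(BJ)/def2-SVP in the gas phase, energies are told in electronic energy and a barrier is measured from the separated molecules, save where something else is named. On that footing the saddle point has a barrier that comes to 18.6 kcal/mol above the separated molecules, in electronic energy at ωB97M-V/def2-TZVP//B3LYP-D3(BJ)/def2-SVP in the gas phase.

Now the kinds of energy, one at a time. Zero-point energy comes first, and the step has a barrier that comes to 20.2 kcal/mol above the separated molecules, in electronic energy with zero-point energy at ωB97M-V/def2-TZVP//B3LYP-D3(BJ)/def2-SVP in the gas phase. Enthalpy is the next kind, with a barrier that comes to 19.6 kcal/mol above the separated molecules, in enthalpy at ωB97M-V/def2-TZVP//B3LYP-D3(BJ)/def2-SVP in the gas phase. Free energy brings a barrier that comes to 33.5 kcal/mol above the separated molecules, in free energy (harmonic, 1 atm) at ωB97M-V/def2-TZVP//B3LYP-D3(BJ)/def2-SVP in the gas phase. The level of the geometry has its own figure for this shift. At B3LYP-D3(BJ)/def2-SVP in the gas phase, free energy (harmonic, 1 atm) in place of electronic energy raises the barrier, counted from the separated molecules, by 14.9 kcal/mol.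

The treatment of low modes after Grimme gives each vibration an entropy between that of a harmonic oscillator and that of a free rotor, the closer to the rotor the softer the vibration, while zero-point energy and enthalpy stay harmonic. This treatment gives a barrier that comes to 34.1 kcal/mol above the separated molecules, in free energy (low modes after Grimme, 1 atm) at ωB97M-V/def2-TZVP//B3LYP-D3(BJ)/def2-SVP in the gas phase.

The standard state is the last variable. The harmonic treatment then has a barrier that comes to 31.6 kcal/mol above the separated molecules, in free energy (harmonic, 1 M) at ωB97M-V/def2-TZVP//B3LYP-D3(BJ)/def2-SVP in the gas phase. The low-mode treatment has a barrier that comes to 32.2 kcal/mol above the separated molecules, in free energy (low modes after Grimme, 1 M) at ωB97M-V/def2-TZVP//B3LYP-D3(BJ)/def2-SVP in the gas phase.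

From where is the count made? Up to here it began at the separated molecules. The second zero is the complex that the two partners form. From it the saddle point has a barrier that comes to 21.2 kcal/mol above the complex of the two partners, in electronic energy at ωB97M-V/def2-TZVP//B3LYP-D3(BJ)/def2-SVP in the gas phase. The harmonic free energy gives a barrier that comes to 25.7 kcal/mol above the complex of the two partners, in free energy (harmonic, 1 atm) at ωB97M-V/def2-TZVP//B3LYP-D3(BJ)/def2-SVP in the gas phase. The low-mode treatment gives a barrier that comes to 24.5 kcal/mol above the complex of the two partners, in free energy (low modes after Grimme, 1 atm) at ωB97M-V/def2-TZVP//B3LYP-D3(BJ)/def2-SVP in the gas phase. Counted from the complex of the two partners the barrier in electronic energy at B3LYP-D3(BJ)/def2-SVP in the gas phase is 4.0 kcal/mol higher than counted from the separated molecules. Keep basis-set superposition in mind: with a double-zeta basis, partners that sit close use each other's basis functions, so the complex and the saddle point both come out a few kcal/mol too low relative to the separated molecules.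

Where does the step lead? The step has a -48.1 kcal/mol reaction energy between the minima at the two ends of the path, in electronic energy at ωB97M-V/def2-TZVP//B3LYP-D3(BJ)/def2-SVP in the gas phase. The same path shows a -45.7 kcal/mol reaction energy between the minima at the two ends of the path, in electronic energy at B3LYP-D3(BJ)/def2-SVP in the gas phase.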